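`O=[C:3]1[CH2:5]/[C:6](=C/c2ncco2)[O:4]1`

How far, and which way, is the barrier of this step corrected, and what margin do I keep on a further step of its class?

Start with the drawing. C3 carries a carbonyl oxygen, C5 carries two hydrogens, and C6 carries an exocyclic double bond to a carbon that bears one hydrogen and an oxazole ring, attached at the ring carbon lying between its nitrogen and its oxygen. O4 joins C3 to C6, and C5 joins them on the other side. That makes a four-membered lactone ring. The reaction as drawn is `O=[C:3]1[CH2:5]/[C:6](=C/c2ncco2)[O:4]1>>O=[C:3]=[O:4].C(c1ncco1)=[C:6]=[CH2:5]`. The step drawn here, read from left to right, is a loss of carbon dioxide from a 4-alkylidene beta-lactone to an allene.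

Two bonds break, and they share no atom: C5-C3 and O4-C6. Of the remaining two bonds of that ring, C5-C6 rises to a double bond, and C3-O4 rises to a double bond. The four-membered ring is gone, and two molecules stand in its place. C3 now bears two double-bonded oxygens, O4 and the former carbonyl oxygen, as carbon dioxide. C6 now bears two double bonds, one to C5 and one to the carbon with the oxazole ring, and C5 is the methylene end of the allene.

Both barriers count from the reactant at its lowest located minimum, at B3LYP-D3(BJ)/def2-SVP, with geometries and harmonic frequencies of that level, as an ideal gas at 298.15 K and 1 atm; in this class one molecule passes through the saddle point. Three terms lead from the electronic barrier to the free energy of activation: zero-point energy, thermal enthalpy, and minus the temperature times the entropy, each as a change. In electronic energy the barrier is 51.7 kcal/mol, in free energy 47.1 kcal/mol: this step's correction comes to -4.6 kcal/mol. The entropy term alone comes to -1.8 kcal/mol: a single molecule keeps its translation and nearly all its rotation on the way to the saddle point. Counted over 60 of the class's steps, the correction has a median of -3.9 kcal/mol; the middle four fifths reach from -4.5 kcal/mol to -3.1 kcal/mol; the step told here lies under that range. An estimate for a further step of the class: its electronic barrier with 3.9 kcal/mol taken off, give or take 0.8 kcal/mol; at least four counted steps in five bear that out. Here: 51.7 kcal/mol less 3.9 kcal/mol leaves 47.8 kcal/mol, against 47.1 kcal/mol computed: 0.7 kcal/mol apart, inside the margin; the margin is the longer of that range's two sides from the median, so a step beyond the end nearer the median can still lie inside it.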